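The bonds to be made and broken are read off the reaction as drawn, `COC(=O)C[C:2]1=[CH:3][CH:6]=[CH:7][C@:4]1(C)[C:1](=O)OC>>COC(=O)C[C:2]1=[C:4](C)[C@@H:7]([C:1](=O)OC)[CH:6]=[CH:3]1`: C1-C7 forms and C1-C4 breaks. As drawn, from left to right, this step is a [1,5]-sigmatropic shift of an acyl group around a cyclopentadiene ring.

The reactant `COC(=O)C[C:2]1=[CH:3][CH:6]=[CH:7][C@:4]1(C)[C:1](=O)OC` has a five-membered carbon ring made up of C2, C3, C6, C7 and C4, with double bonds at C3-C2 and C7-C6 and a single bond at C6-C3 between them. C4 is the saturated ring atom. It carries a methyl group and the carbon C1, which is the carbonyl carbon of a methyl ester group. C2 carries a methylene group that ends in another methyl ester group. C3, C6 and C7 each bear one hydrogen. C7 and C2 are the two ring neighbours of C4, and the new bond to C1 is made at C7.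

The ring double bonds change places along with the exchange at C1. C4-C2 rises to a double bond and C6-C3 rises to a double bond, while C7-C6 drops to a single bond and C3-C2 drops to a single bond. No bond inside either ester group changes, and the side chain on C2 stays as it is. Reactant and product are isomers.

The product `COC(=O)C[C:2]1=[C:4](C)[C@@H:7]([C:1](=O)OC)[CH:6]=[CH:3]1` is again a cyclopentadiene with a five-membered ring. C7 is now its saturated ring atom and bears the ester group through C1 along with its hydrogen, and C4 is a ring carbon of a double bond that bears the methyl group alone. The stereocentre of the drawn reactant is C4, and that of the drawn product is C7.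

On geometries from B3LYP-D3(BJ)/def2-SVP throughout: electronic energies in the gas phase, with barriers from the reactant at its lowest located minimum. This step's barrier is 28.5 kcal/mol at M06-2X/def2-TZVP and 29.9 kcal/mol at ωB97M-V/def2-TZVP: it moves by +1.4 kcal/mol. Over 136 steps of the class, computed alike, that change has a median of +1.6 kcal/mol; its middle eight tenths run from +1.2 kcal/mol to +1.9 kcal/mol: this step lies inside that span. Add the class's median to a barrier at M06-2X/def2-TZVP: in eight of ten or more of these steps the sum lay within 0.4 kcal/mol of the barrier at ωB97M-V/def2-TZVP; on a next step of the class allow for as much. For this step too the sum came within the allowance: 30.1 kcal/mol, 0.2 kcal/mol from its barrier at ωB97M-V/def2-TZVP; with nothing added the two barriers lie 1.4 kcal/mol apart; this step is itself among the 136 steps counted.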